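Which bonds change in `COC(=O)[C:6](/[CH:1]=[N:9]/COC(C)=O)=[N+:7]=[N-:3]>>COC(=O)[c:6]1[cH:1][n:9](COC(C)=O)[n:3][n:7]1`, and what does each side carry at its reacting atoms?

On the left, the carbon C6 carries a methyl ester group and the diazo unit, with N7 as the inner nitrogen, bearing the formal positive charge, and N3 as the terminal nitrogen, bearing the formal negative charge. C6 is also bonded to C1, a carbon with one hydrogen that is double-bonded to the imine nitrogen N9, and N9 carries an acetoxymethyl group, a methylene joined through oxygen to an acetyl group.

As drawn, from left to right, this step is a ring closure of an alpha-diazoimine to a 1,2,3-triazole.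

The reacting atoms make up an open chain running N3, N7, C6, C1, N9, with the two charged nitrogens at one end and the imine nitrogen at the other. The product is a neutral molecule with a five-membered ring. The new bond N9-N3 forms between the two ends of that chain. Written with localised bonds, C1-C6 rises to a double bond, and N9-C1 and C6-N7 each drop to a single bond. No drawn bond breaks outright.

A reaction energy is the difference between the reactant and the product, each at its lowest located minimum; all energies are electronic energies in the gas phase; one set of geometries, optimised at B3LYP-D3(BJ)/def2-SVP, serves both levels. This step's reaction energy is -15.5 kcal/mol at B3LYP-D3(BJ)/def2-SVP and -19.8 kcal/mol at ωB97M-V/def2-TZVP: a shift of -4.3 kcal/mol. For this class (92 counted steps), the median shift is -4.5 kcal/mol, with eight of ten between -5.7 kcal/mol and -3.9 kcal/mol; among those counted, this step lies inside that span. On a further step of the class, its reaction energy at B3LYP-D3(BJ)/def2-SVP less 4.5 kcal/mol stands for the one at ωB97M-V/def2-TZVP, allowing 1.2 kcal/mol, that span's farthest reach from its median; that margin is on the change of level alone. Applied to this step, the rule turns -15.5 kcal/mol into -20.0 kcal/mol (less 4.5 kcal/mol); the calculation at ωB97M-V/def2-TZVP has -19.8 kcal/mol; 0.2 kcal/mol apart, inside the margin.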